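Which groups sit on the reacting atoms, and on the atoms next to them? The step as drawn is `C[C:9](=O)[O:8]/[C:5](C)=[CH:6]\[C:4](C)=[N:2]\C1CC1>>C[C:9](=O)[N:2](C1CC1)/[C:4](C)=[CH:6]\[C:5](C)=[O:8]`.

The step drawn here, read from left to right, is a 1,5-shift of an acyl group from oxygen to nitrogen.

What is the molecule on the left? The reactant `C[C:9](=O)[O:8]/[C:5](C)=[CH:6]\[C:4](C)=[N:2]\C1CC1` is an open chain that holds an enol ester and an imine. Its acyl group is an acetyl group: C9 carries a methyl group and a double-bonded oxygen, and is joined by a single bond to O8. O8 stands on C5, which bears a methyl group and is double-bonded to C6. C6 carries one hydrogen and is joined to C4. C4 bears a methyl group and is double-bonded to N2, and N2 bears a cyclopropyl group.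

What is the molecule on the right? The product `C[C:5](=[O:8])/[CH:6]=[C:4](/C)[N:2]([C:9](C)=O)C1CC1` is an enamide that also holds a ketone. The acetyl group now stands on N2, next to the cyclopropyl group. C4 is double-bonded to C6, and O8 is the ketone oxygen on C5.

Which bonds differ between the two sides? N2-C9 forms as a new bond, and O8-C9 breaks. C4-C6 rises to a double bond, and so does C5-O8. N2-C4 drops to a single bond, and so does C6-C5.

By reaction energy is meant the difference between the reactant and the product, each at its lowest located minimum; electronic energies in the gas phase are used throughout; the geometries come from B3LYP-D3(BJ)/def2-SVP and stay the same at both levels.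

This step's reaction energy is -9.6 kcal/mol at B3LYP-D3(BJ)/def2-SVP and -8.5 kcal/mol at B3LYP-D3(BJ)/def2-TZVP; that is a shift of +1.1 kcal/mol.

In this class, with 156 steps counted, the median shift is +1.5 kcal/mol, with eight of ten between +0.6 kcal/mol and +2.4 kcal/mol; this step is among those counted and lies inside that span.

Given a further step of the class, add 1.5 kcal/mol to its reaction energy at B3LYP-D3(BJ)/def2-SVP to estimate the one at B3LYP-D3(BJ)/def2-TZVP, give or take 0.9 kcal/mol (how far that span reaches from its median); such a margin covers the move from one level to the other and says nothing of the error left at the second; the margin, 0.9 kcal/mol, is more than half of the median's 1.5 kcal/mol: the rule tells which way the reaction energy shifts rather than by how much.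

For this step the rule yields -9.6 kcal/mol plus 1.5 kcal/mol, that is -8.1 kcal/mol; at B3LYP-D3(BJ)/def2-TZVP the calculation gives -8.5 kcal/mol; the two values lie 0.4 kcal/mol apart, inside the margin; if the 1.5 kcal/mol is left out, the gap comes to 1.1 kcal/mol.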